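`C[c:1]1[n:2][nH:3][c:4](=O)[o:7]1`

Five atoms hold every bond that changes here: C1, N2, N3, C4 and O7, the reacting atoms of `C[c:1]1[n:2][nH:3][c:4](=O)[o:7]1`, and at the saddle point they form a ring of five. What do the drawn structures demand? The products are `C[C-:1]=[N+:2]=[NH:3]` and `O=[C:4]=[O:7]`. N3-C4 breaks. C1-O7 breaks. That frees C4 and O7, along with the carbonyl oxygen that C4 already carries, as one fragment, while C1, N2 and N3 stay joined and keep the methyl group on C1 and the hydrogen on N3. C4-O7 rises to a double bond. N3-N2 rises to a double bond. In the three-atom product the drawing places a negative formal charge on C1 and a positive one on N2.

A sceptic has to settle the bookkeeping ahead of any energy. From which point is the climb counted, in which kind of energy, and where were the geometries found? Throughout, barriers are counted from the minimum at the reactant end of the path; unless something else is named they are given in electronic energy, in the gas phase, at B3LYP-D3(BJ)/def2-SVP.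

How high is the saddle point above the ring compound on those terms? The calculation gives a 54.2 kcal/mol barrier in electronic energy above the minimum at the reactant end of the path at B3LYP-D3(BJ)/def2-SVP in the gas phase. And where do the two fragments end up? For that it gives a reaction energy of 40.7 kcal/mol in electronic energy between the minima at the two ends of the path at B3LYP-D3(BJ)/def2-SVP in the gas phase.

How far does the number move once the level changes? Take one functional after the other. With the next functional the calculation gives a 57.2 kcal/mol barrier in electronic energy above the minimum at the reactant end of the path at M06-2X/def2-TZVP//B3LYP-D3(BJ)/def2-SVP in the gas phase. Set against the geometry's own level, going from B3LYP-D3(BJ)/def2-SVP to M06-2X/def2-TZVP//B3LYP-D3(BJ)/def2-SVP, in electronic energy in the gas phase, raises the barrier, counted from the minimum at the reactant end of the path, by 3.0 kcal/mol. Its answer for the fragments is a reaction energy of 43.8 kcal/mol in electronic energy between the minima at the two ends of the path at M06-2X/def2-TZVP//B3LYP-D3(BJ)/def2-SVP in the gas phase.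

What of the remaining functional? There the calculation gives a 58.3 kcal/mol barrier in electronic energy above the minimum at the reactant end of the path at ωB97M-V/def2-TZVP//B3LYP-D3(BJ)/def2-SVP in the gas phase. For the fragments it yields a reaction energy of 46.0 kcal/mol in electronic energy between the minima at the two ends of the path at ωB97M-V/def2-TZVP//B3LYP-D3(BJ)/def2-SVP in the gas phase. As for the shift, going from B3LYP-D3(BJ)/def2-SVP to ωB97M-V/def2-TZVP//B3LYP-D3(BJ)/def2-SVP, in electronic energy in the gas phase, raises the barrier, counted from the minimum at the reactant end of the path, by 4.1 kcal/mol.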